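On seeing `[CH:2]1=[CH:8][NH:7][NH:4][CH2:1]1` drawn beside its two fragments, the forecaster thought of a cycloaddition taken in reverse. The ring of the reactant has five atoms, and two of its bonds break. C1-C2 breaks and N7-C8 breaks. The carbons C2 and C8 leave as `C#C`. The atoms C1, N4 and N7 stay joined as `[H]/[N:7]=[NH+:4]/[CH2-:1]`, drawn with a negative formal charge on C1 and a positive one on N4. The whole change, with labels, is `[CH:8]1=[CH:2][CH2:1][NH:4][NH:7]1>>[H]/[N:7]=[NH+:4]/[CH2-:1].[CH:8]#[CH:2]`.

The forecaster reasoned that the reactant is an ordinary ring of ordinary bonds, and that the products are an alkyne and a charge-separated fragment with no stabilising substituent. The addition of such a fragment to the alkyne was expected to be quick and to release a great deal of energy. The forecaster concluded that the opposite direction would have to pay back almost the whole reaction energy, and that an intrinsic barrier would come on top. A step of this kind should then have its transition state late, with both breaking bonds stretched a long way. The forecaster assumed that the two bonds would not stretch alike. It mistook C1 for the three-atom fragment's more nucleophilic end, which in this azomethine imine is the terminal nitrogen N7, and so reasoned that C1 should bind the alkyne more strongly. The forecaster inferred that C1-C2 would stay the shorter contact, and that N7-C8 would be the more extended one.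

The geometry comes before the energy. In the optimised reactant the ring has C1-C2 measuring 1.52 Å at the reactant end of the path and N7-C8 measuring 1.40 Å. At the saddle point the reacting atoms form a ring of five atoms, and the path runs in one stage. The carbon-carbon contact of that ring appears as C1-C2 measuring 2.36 Å at the transition state. The forecast of 2.20 Å for C1-C2 was 0.16 Å too short. The contact between nitrogen and carbon is found as N7-C8 measuring 2.27 Å. For this second distance, the forecast of 2.35 Å for N7-C8 was 0.08 Å too long, which counts as a hit. The guess that C1-C2 would be the shorter contact, however, did not hold.

Lengths tell how far the atoms have moved apart; how much bonding remains between them is a separate question. For what follows, charges are IAO charges and bond orders are Wiberg bond orders in the IAO basis, at B3LYP-D3(BJ)/def2-SVP. The calculation finds that the bond order of C1-C2 at the transition state, 0.27, and that of N7-C8, 0.28, are about the same. Counted against the whole change of each bond, C1-C2 stands at 74% of its change in bond order at the transition state, and N7-C8 stands at 77% of its change in bond order. The three bonds that stay in place are also read at this point. The departing two-carbon unit shows a C2-C8 bond order of 2.66. The three-atom fragment carries a C1-N4 bond order of 1.40 and an N4-N7 bond order of 1.31. The charges on the two ends of that fragment can be followed from the ring to the saddle point. Carbon C1 has -0.13 e on C1 at the reactant end of the path and -0.23 e on C1 at the transition state. Nitrogen N7 has -0.26 e on N7 at the reactant end of the path and -0.43 e on N7 at the transition state. On average the two breaking bonds stand at 75% of their change in bond order. Concerning the place of the saddle point along the path, the blind forecast that the transition state would be late holds: the transition state is late.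

The energies remain. Their convention is this: the level is ωB97M-V/def2-TZVP//B3LYP-D3(BJ)/def2-SVP in the gas phase and the energies are given in electronic energy, unless something else is named; a barrier is counted from the minimum at the reactant end of the path. The two fragments, still in contact at the product end, lie at a reaction energy in electronic energy between the minima at the two ends of the path at ωB97M-V/def2-TZVP//B3LYP-D3(BJ)/def2-SVP in the gas phase that comes to 64.6 kcal/mol. For the height of the saddle point three functionals were applied to the same geometries, and the barrier in electronic energy above the minimum at the reactant end of the path in the gas phase, always with the saddle point and the minima on both sides as optimised at B3LYP-D3(BJ)/def2-SVP, comes to 72.4 kcal/mol at B3LYP-D3(BJ)/def2-SVP, 74.3 kcal/mol at M06-2X/def2-TZVP and 76.2 kcal/mol at ωB97M-V/def2-TZVP. On that quantity, the blind forecast of 55.0 kcal/mol for the barrier in electronic energy above the minimum at the reactant end of the path at ωB97M-V/def2-TZVP//B3LYP-D3(BJ)/def2-SVP in the gas phase was 21.2 kcal/mol too low.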